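Start with the groups on the reacting atoms. In `Br[C:9]#[N+:7][O-:3]` the carbon C9 carries a bromine and is triply bonded to N7, which bears a formal positive charge; N7 is in turn bonded to O3, which bears the formal negative charge. In `C=CCOC(=O)[CH:6]=[CH2:8]` there are two alkenes. The one that reacts is the acrylate double bond C8-C6: C6 sits next to the ester carbonyl and C8 is the unsubstituted methylene end. The allyl alkene on the other side of the ester oxygen is carried through untouched.

The product is `C=CCOC(=O)[C@@H:6]1[O:3][N:7]=[C:9](Br)[CH2:8]1`. Two new bonds are needed to get there: C9-C8 forms and O3-C6 forms. As drawn, C9-N7 drops to a double bond and C8-C6 drops to a single bond. The oxygen ends up on the carbon that holds the ester, and the brominated carbon ends up on the methylene. At the saddle point the reacting atoms O3, N7, C9, C8 and C6 make a ring of five atoms, and the calculation describes the ester carbonyl as s-cis to the reacting double bond C8-C6. The saddle point and the minima on both sides were optimised at B3LYP-D3(BJ)/def2-SVP in the gas phase; every other level named below is a single point on those structures.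

A chemist who picks a barrier out of a paper gets a barrier at some level. How high is this one, and what does going to another level do to the number for this one saddle point? One convention comes ahead of the numbers: energies are given in electronic energy at B3LYP-D3(BJ)/def2-SVP in the gas phase, unless something else is named, and a barrier is counted from the separated molecules.

The shifts come first, with the two relatives of the geometry's own level at the head. For the level that has the same basis set, set against B3LYP-D3(BJ)/def2-SVP, B3LYP/def2-SVP//B3LYP-D3(BJ)/def2-SVP raises the barrier, counted from the separated molecules, by 6.6 kcal/mol, both in electronic energy in the gas phase. With the other basis set, set against B3LYP-D3(BJ)/def2-SVP, B3LYP-D3(BJ)/6-31G(d)//B3LYP-D3(BJ)/def2-SVP lowers the barrier, counted from the separated molecules, by 1.8 kcal/mol, both in electronic energy in the gas phase. Then the two remaining levels. For one of them, set against B3LYP-D3(BJ)/def2-SVP, ωB97X-D/def2-SVP//B3LYP-D3(BJ)/def2-SVP raises the barrier, counted from the separated molecules, by 4.8 kcal/mol, both in electronic energy in the gas phase. For the other, set against B3LYP-D3(BJ)/def2-SVP, ωB97M-V/def2-TZVP//B3LYP-D3(BJ)/def2-SVP raises the barrier, counted from the separated molecules, by 5.2 kcal/mol, both in electronic energy in the gas phase.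

Now the barriers themselves. At the geometry's own level the cycloaddition has a barrier of 1.9 kcal/mol in electronic energy above the separated molecules at B3LYP-D3(BJ)/def2-SVP in the gas phase. The single points then give a barrier of 8.4 kcal/mol in electronic energy above the separated molecules at B3LYP/def2-SVP//B3LYP-D3(BJ)/def2-SVP in the gas phase and a barrier of 0.0 kcal/mol in electronic energy above the separated molecules at B3LYP-D3(BJ)/6-31G(d)//B3LYP-D3(BJ)/def2-SVP in the gas phase. Next comes a barrier of 6.7 kcal/mol in electronic energy above the separated molecules at ωB97X-D/def2-SVP//B3LYP-D3(BJ)/def2-SVP in the gas phase. The list of barriers closes with a barrier of 7.1 kcal/mol in electronic energy above the separated molecules at ωB97M-V/def2-TZVP//B3LYP-D3(BJ)/def2-SVP in the gas phase.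

What does closing the ring give back? The computed answer at the geometry's own level is a -48.8 kcal/mol reaction energy in electronic energy between the separate, relaxed molecules of the two sides at B3LYP-D3(BJ)/def2-SVP in the gas phase. Its two relatives yield a -42.6 kcal/mol reaction energy in electronic energy between the separate, relaxed molecules of the two sides at B3LYP/def2-SVP//B3LYP-D3(BJ)/def2-SVP in the gas phase and a -54.4 kcal/mol reaction energy in electronic energy between the separate, relaxed molecules of the two sides at B3LYP-D3(BJ)/6-31G(d)//B3LYP-D3(BJ)/def2-SVP in the gas phase. The remaining two single points come out as a -54.3 kcal/mol reaction energy in electronic energy between the separate, relaxed molecules of the two sides at ωB97X-D/def2-SVP//B3LYP-D3(BJ)/def2-SVP in the gas phase and a -55.6 kcal/mol reaction energy in electronic energy between the separate, relaxed molecules of the two sides at ωB97M-V/def2-TZVP//B3LYP-D3(BJ)/def2-SVP in the gas phase.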